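Reading the drawing, group by group: `C[C:2](C)CCCCn1cnc2c1NC=NC[C@@H]2O.COC(=O)[CH:3]=[CH2:1]>>COC(=O)[CH:3][CH2:1][C:2](C)(C)CCCCn1cnc2c1NC=NC[C@@H]2O`. C2 is the radical carbon, and it carries two methyl groups and an alkyl chain that runs to a ring nitrogen. C1 is the bare methylene end of the alkene, and C3 bears the ester group. C2-C1 forms and C1-C3 falls to a single bond. No drawn bond breaks, and in the product the unpaired electron sits on C3.

What happens here is an attack of a carbon radical on an alkene bearing an acceptor group.

The forecaster reasoned that the radical at C2 should be nucleophilic, with a high-lying singly occupied orbital that should pair well with the low-lying acceptor orbital of the acrylate. Charge transfer from radical to alkene should lower the barrier. Attack at the unsubstituted methylene end should help too. The forecaster reasoned that a fast exothermic addition should have an early transition state with a long forming bond. The contact between the two partners would be partly lost at the reactive geometry, and that loss would add to the barrier. The entropy penalty should be small for partners that sit together.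

Now the forming bond. The saddle point shows C2-C1 of length 2.33 Å in the transition structure, and the product shows C2-C1 of length 1.56 Å at the product end. The blind forecast of 2.35 Å for C2-C1 at the saddle proved 0.02 Å too long. The alkene bond shows a C1-C3 distance of 1.33 Å at the reactant end, a C1-C3 distance of 1.35 Å in the transition structure and a C1-C3 distance of 1.48 Å at the path's product end.

How high is the step? The zero is the two partners' complex, in gas-phase free energy (low modes after Grimme, 1 atm and 298 K). The source of both energies and geometries is a neural network potential, OrbMol v2. The climb comes out as a barrier of 4.0 kcal/mol. The blind guess of 8.0 kcal/mol for the barrier was 4.0 kcal/mol too high. The step closes with a reaction energy of -18.1 kcal/mol from one end of the path to the other. Only one starting arrangement and conformer of the partners was followed. The potential approximates ωB97M-V in def2-TZVPD. The drawing leaves out a hydrogen bond from a hydrogen on nitrogen of the substrate to a carbonyl oxygen of the methyl acrylate, present at the start.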